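`CCC(=O)[C:3]1=[CH:9][CH:6]=[CH:5][S:1][C:8]1(C)C`

Two methyl groups sit on C8 and a propanoyl group sits on its ring neighbour C3 in the step `CCC(=O)[C:3]1=[CH:9][CH:6]=[CH:5][S:1][C:8]1(C)C>>CCC(=O)[C:3](/[CH:9]=[CH:6]\[CH:5]=[S:1])=[C:8](C)C`. C8 is the saturated ring carbon and is bonded to S1; on the other side of S1 stands C5, which bears a hydrogen. The ring as drawn has six atoms.

Which bonds change across the arrow? S1-C8 breaks. S1-C5, C8-C3 and C9-C6 each rise to a double bond, and C3-C9 and C6-C5 each drop to a single bond. The step drawn here, read from left to right, is a six-electron ring opening of a 2H-thiopyran, in which the bond from sulfur to the saturated ring carbon breaks, to an open-chain thiocarbonyl compound with a cis middle double bond.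

At what level were the structures found? The saddle point and the minima on both sides were optimised at B3LYP-D3(BJ)/def2-SVP in gas phase, and every other level here is a single point on those geometries. Barriers are counted from the reactant at its lowest located minimum; unless something else is named they are given in electronic energy, in the gas phase, at B3LYP-D3(BJ)/def2-SVP.

What does each single point do to the barrier? One of them shares its functional with the geometry's own level and has another basis set, and it comes first. Set against B3LYP-D3(BJ)/def2-SVP, B3LYP/6-31G(d)//B3LYP-D3(BJ)/def2-SVP moves the barrier, counted from the reactant at its lowest located minimum, by 0.5 kcal/mol, which counts as about the same, both in electronic energy in the gas phase (this shift includes the effect of dropping the dispersion correction).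

Two further single points share a functional and differ in basis set, and they come next. Set against B3LYP-D3(BJ)/def2-SVP, M06-2X/6-311+G(d,p)//B3LYP-D3(BJ)/def2-SVP raises the barrier, counted from the reactant at its lowest located minimum, by 5.1 kcal/mol, both in electronic energy in the gas phase, and set against B3LYP-D3(BJ)/def2-SVP, M06-2X/def2-TZVP//B3LYP-D3(BJ)/def2-SVP raises the barrier, counted from the reactant at its lowest located minimum, by 6.2 kcal/mol, both in electronic energy in the gas phase.

Two other functionals close the series. Set against B3LYP-D3(BJ)/def2-SVP, PBE0-D3(BJ)/def2-TZVP//B3LYP-D3(BJ)/def2-SVP raises the barrier, counted from the reactant at its lowest located minimum, by 5.1 kcal/mol, both in electronic energy in the gas phase, and set against B3LYP-D3(BJ)/def2-SVP, ωB97X-D/6-311+G(d,p)//B3LYP-D3(BJ)/def2-SVP raises the barrier, counted from the reactant at its lowest located minimum, by 4.2 kcal/mol, both in electronic energy in the gas phase.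

With the shifts settled, how high does the barrier of this ring opening stand at each level? On the geometries optimised at B3LYP-D3(BJ)/def2-SVP, the saddle point's and those of the minima on both sides, the barrier in electronic energy above the reactant at its lowest located minimum in the gas phase comes to 24.3 kcal/mol at B3LYP-D3(BJ)/def2-SVP, 23.8 kcal/mol at B3LYP/6-31G(d), 29.4 kcal/mol at M06-2X/6-311+G(d,p), 30.5 kcal/mol at M06-2X/def2-TZVP, 29.4 kcal/mol at PBE0-D3(BJ)/def2-TZVP and 28.5 kcal/mol at ωB97X-D/6-311+G(d,p).

What separates the thiopyran from the open-chain thiocarbonyl compound at the end of the path? The calculation finds a reaction energy of 18.3 kcal/mol in electronic energy between the separate, relaxed molecules of the two sides at B3LYP-D3(BJ)/def2-SVP in the gas phase and a reaction energy of 13.5 kcal/mol in electronic energy between the separate, relaxed molecules of the two sides at B3LYP/6-31G(d)//B3LYP-D3(BJ)/def2-SVP in the gas phase. Next in the same order stand a reaction energy of 19.6 kcal/mol in electronic energy between the separate, relaxed molecules of the two sides at M06-2X/6-311+G(d,p)//B3LYP-D3(BJ)/def2-SVP in the gas phase and a reaction energy of 20.4 kcal/mol in electronic energy between the separate, relaxed molecules of the two sides at M06-2X/def2-TZVP//B3LYP-D3(BJ)/def2-SVP in the gas phase. The series closes with a reaction energy of 22.4 kcal/mol in electronic energy between the separate, relaxed molecules of the two sides at PBE0-D3(BJ)/def2-TZVP//B3LYP-D3(BJ)/def2-SVP in the gas phase and a reaction energy of 18.2 kcal/mol in electronic energy between the separate, relaxed molecules of the two sides at ωB97X-D/6-311+G(d,p)//B3LYP-D3(BJ)/def2-SVP in the gas phase.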